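`Cl[C:8]1=[CH:2]C[CH:5]=[CH:1]1.O=C[C:4](F)=[CH2:6]`

Six atoms carry every change in this step: C2, C8, C1 and C5 of the chlorinated five-membered ring `Cl[C:8]1=[CH:2]C[CH:5]=[CH:1]1`, and C4 and C6 of the fluorinated aldehyde `O=C[C:4](F)=[CH2:6]`. At the saddle point these reacting atoms form a ring of six, in the endo shape, with the aldehyde carbonyl group s-cis to the C6-C4 double bond. Reading the drawn structures, C2-C6 forms and C5-C4 forms. C8-C1 rises to a double bond. C2-C8 drops to a single bond, C1-C5 drops to a single bond, and C6-C4 drops to a single bond. The product is the bicycle `O=C[C@@:4]1(F)[CH2:6][C@@H:2]2C[C@H:5]1[CH:1]=[C:8]2Cl`, with chlorine still on C8 and with fluorine and the aldehyde group both on C4.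

What has to be known before any height is quoted? The convention: unless something else is named, an energy here is an electronic energy at B3LYP-D3(BJ)/def2-SVP in the gas phase, and a barrier is counted from the separated molecules. The saddle point and the minima on both sides were optimised at that level, and every other level is a single point on those structures.

How high is the climb at the geometry's own level? The optimised structures yield a 5.1 kcal/mol barrier in electronic energy above the separated molecules at B3LYP-D3(BJ)/def2-SVP in the gas phase. And what lies on the far side? The calculation finds a reaction energy of -29.8 kcal/mol in electronic energy between the separate, relaxed molecules of the two sides at B3LYP-D3(BJ)/def2-SVP in the gas phase.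

How far can such a number be trusted once the level is changed? Take the nearest relative by name. There the result is a 14.3 kcal/mol barrier in electronic energy above the separated molecules at B3LYP/6-31G(d)//B3LYP-D3(BJ)/def2-SVP in the gas phase; in electronic energy in the gas phase, the change from B3LYP-D3(BJ)/def2-SVP to B3LYP/6-31G(d)//B3LYP-D3(BJ)/def2-SVP raises the barrier, counted from the separated molecules, by 9.2 kcal/mol.

What of a different functional with that same basis set? The single points return an 8.6 kcal/mol barrier in electronic energy above the separated molecules at M06-2X/6-31G(d)//B3LYP-D3(BJ)/def2-SVP in the gas phase, and in electronic energy in the gas phase, the change from B3LYP-D3(BJ)/def2-SVP to M06-2X/6-31G(d)//B3LYP-D3(BJ)/def2-SVP raises the barrier, counted from the separated molecules, by 3.5 kcal/mol.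

Next come the two remaining levels, one basis set after the other. With the first of them one obtains a 3.1 kcal/mol barrier in electronic energy above the separated molecules at PBE0-D3(BJ)/def2-SVP//B3LYP-D3(BJ)/def2-SVP in the gas phase; in electronic energy in the gas phase, the change from B3LYP-D3(BJ)/def2-SVP to PBE0-D3(BJ)/def2-SVP//B3LYP-D3(BJ)/def2-SVP lowers the barrier, counted from the separated molecules, by 2.0 kcal/mol. With the second the computed value is a 6.4 kcal/mol barrier in electronic energy above the separated molecules at PBE0-D3(BJ)/def2-TZVP//B3LYP-D3(BJ)/def2-SVP in the gas phase, and in electronic energy in the gas phase, the change from B3LYP-D3(BJ)/def2-SVP to PBE0-D3(BJ)/def2-TZVP//B3LYP-D3(BJ)/def2-SVP raises the barrier, counted from the separated molecules, by 1.3 kcal/mol.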